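`C/[N:4]=[C:5](C)/[CH:9]=[CH:2]\[O:3][SiH:6](C)C`

N4-Si6 is the bond to be made and O3-Si6 the bond to be broken in `C/[N:4]=[C:5](C)/[CH:9]=[CH:2]\[O:3][SiH:6](C)C>>C[N:4](/[C:5](C)=[CH:9]\[CH:2]=[O:3])[SiH:6](C)C`. As drawn, from left to right, this step is a 1,5-shift of a silyl group from oxygen to nitrogen.

What is the molecule on the left? It is an imine and a silyl enol ether in one open chain, which runs N4, C5, C9, C2, O3. N4 is the imine nitrogen, double-bonded to C5 and carrying a methyl group. C5 carries a methyl group of its own. C9 and C2 are the two carbons of the enol ether double bond, each with one hydrogen, and O3 links C2 to Si6.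

What sits on the silicon? Si6 carries one hydrogen and two methyl groups.

What is the molecule on the right? It is an enamine with an aldehyde at the end of the same chain. O3 is the carbonyl oxygen and C2 the aldehyde carbon. N4 has three single bonds, to its methyl group, to C5 and to Si6.

Which bonds of the chain differ between the two drawings? C2-O3 rises to a double bond and C9-C2 drops to a single bond. C5-C9 rises to a double bond and N4-C5 drops to a single bond.

All energies are electronic energies in the gas phase; reaction energies are differences between the reactant and the product, each at its lowest located minimum; one set of geometries, optimised at B3LYP-D3(BJ)/def2-SVP, serves both levels. At B3LYP-D3(BJ)/def2-SVP this step's reaction energy is 2.0 kcal/mol; at B3LYP-D3(BJ)/def2-TZVP it is 3.1 kcal/mol; the shift is +1.1 kcal/mol. Within the class, over 38 counted steps, the shift has its median at +1.5 kcal/mol; +1.1 kcal/mol to +2.2 kcal/mol holds eight of ten; this step is not among those counted; it lies at the lower end of that span. On a further step of the class, add 1.5 kcal/mol to its reaction energy at B3LYP-D3(BJ)/def2-SVP to estimate the one at B3LYP-D3(BJ)/def2-TZVP, give or take 0.7 kcal/mol, that span's farthest reach from its median; the margin tells how well the one level can stand in for the other in this class, not how accurate either is. Worked on this step, 2.0 kcal/mol plus 1.5 kcal/mol makes 3.5 kcal/mol, against 3.1 kcal/mol at B3LYP-D3(BJ)/def2-TZVP, 0.4 kcal/mol away, inside the margin; the rule aside, 1.1 kcal/mol separates the value at B3LYP-D3(BJ)/def2-SVP from the value at B3LYP-D3(BJ)/def2-TZVP.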